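In `O=[N+]([O-])c1ccc([C:2](=[O:5])[N-:3][N+:1]#[C:8]c2ccccc2)cc1>>O=[N+]([O-])c1ccc(-[c:2]2[o:5][c:8](-c3ccccc3)[n:1][n:3]2)cc1`, C8-O5 forms, C2-O5 drops to a single bond, N3-C2 rises to a double bond and C8-N1 drops to a double bond; no bond is drawn breaking. The reactant is a single neutral molecule, and the reacting atoms form one chain that runs from O5 through C2, N3 and N1 to C8, so the new bond joins the two ends of that chain. O5 is a carbonyl oxygen and C2 its carbonyl carbon. N3, next to C2, carries a formal negative charge, and N1, next to N3, carries a formal positive charge. C8 is bonded to N1 and to a phenyl ring that has no other substituent. C2 bears the second aryl group, a benzene ring with a nitro group para to C2. The product contains a new five-membered ring with one oxygen and two nitrogen atoms. O5 is now bonded to both C2 and C8, while N3 and N1 stand side by side and carry no formal charge. As drawn, this reaction is a ring closure of an N-acyl nitrile imine to a 1,3,4-oxadiazole; a card (a summary in numbers, counted over reactions of one class) of that class is counted over 36 such reactions that we have computed ourselves; they all start from a nitrile imine with a carbon-bound group on the nitrile carbon and an acyl, methoxycarbonyl, dimethylcarbamoyl or (methylthio)carbonyl group on the end nitrogen. Energies are electronic energies at ωB97M-V/def2-TZVP//B3LYP-D3(BJ)/def2-SVP in the gas phase; a barrier counts from the minimum at the reactant end of the path. 5.1 kcal/mol is the card's median barrier, and 4.8 kcal/mol to 5.7 kcal/mol holds eight of ten of its barriers. Tried on its own members, each left out in turn, the median of the others misses the calculated barrier by 0.4 kcal/mol on the mean; 100% of these estimates lie within two kcal/mol. Made without this reaction, the estimate is 5.1 kcal/mol. Computed, this reaction's barrier comes to 5.5 kcal/mol. This reaction's barrier falls inside the span of eight of ten of the card's barriers. Estimate and calculation lie 0.4 kcal/mol apart, the estimate too low; on the mean the card errs by 0.4 kcal/mol, so this miss is about as large. At the saddle point, for C8-O5 eight of ten of the card's reactions have 2.28 Å to 2.31 Å, the card estimates 2.30 Å, and the calculation gives 2.30 Å.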